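I start with the drawings. In the amino member, `C/[N:7]=[CH:9]/N` has an amino group on C9 and a methyl group on N7. In the methyl member, `C/[CH:9]=[N:7]/C` has a methyl group on C9 and a methyl group on N7. The partner in both is `C[CH2:3][NH:4]C`, with a methyl group and an ethyl group on N4. C3 is the ethyl carbon bound to N4.

I write down the bonds. N4-C9 forms. C3-N7 forms. C3-N4 breaks. C9-N7 drops to a single bond. So the ethyl group moves from N4 to N7. The reacting atoms C3, N4, C9 and N7 form a ring of four atoms at the transition state. The one change is the group on C9, an atom that gains a bond.

The forecaster reasoned that the lone pair of the amino group would spread into the C9-N7 double bond. It expected this to make N7 a better nucleophile toward C3. It also expected C9 to be a weaker electrophile toward N4. The forecaster argued that this conjugation would be given up once N4 reached C9. The forecaster judged that the loss at C9 would outweigh the gain at N7. It expected the methyl member to have the lower barrier. It also guessed a definite gap between the two barriers.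

Unless something else is named, an energy here is an electronic energy at ωB97M-V/def2-TZVP on geometries from B3LYP-D3(BJ)/def2-SVP in the gas phase, and a barrier is counted from the complex of the two partners. The blind forecast that the methyl member would have the lower barrier holds: the barrier in electronic energy above the complex of the two partners at ωB97M-V/def2-TZVP//B3LYP-D3(BJ)/def2-SVP in the gas phase for the methyl member, 77.6 kcal/mol, is lower than that for the amino member, 87.2 kcal/mol. Now the gap. The blind forecast of 4.0 kcal/mol for the gap by which the methyl member would lie below the other, both barriers taken in electronic energy above the complex of the two partners at ωB97M-V/def2-TZVP//B3LYP-D3(BJ)/def2-SVP in the gas phase, came out 5.6 kcal/mol too small. In the calculation, the barrier in electronic energy above the complex of the two partners at ωB97M-V/def2-TZVP//B3LYP-D3(BJ)/def2-SVP in the gas phase of the amino member lies 9.6 kcal/mol above that of the methyl member.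

I go to the transition states. By bond order is meant the Wiberg bond order in the IAO basis, by charge the IAO charge, at B3LYP-D3(BJ)/def2-SVP. The changed group stands on C9. The next bond to ask about is N4-C9. At the transition state of the amino member, C3-N7 is less advanced than N4-C9, and at the transition state of the amino member, N4-C9 is further along than C3-N4. I turn to the other member. At the transition state of the methyl member, C3-N7 is less advanced than N4-C9, and N4-C9 is further along than C3-N4 at the transition state of the methyl member.

I set the two side by side. The two members are about the same in the share of its change in bond order that N4-C9 has made, the share of its change in bond order that C3-N7 has made, the share of its change in bond order that C3-N4 has made, the charge on N7 and the charge on C3, all at the transition state. Where on the path do they stand? The transition state is late in both members.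

Now the charge on C9. The charge on C9 at the transition state of the amino member, 0.21 e, is more positive than that at the transition state of the methyl member, 0.13 e. I check the atom that attacks it. N4 carries -0.24 e on N4 at the transition state of the amino member, beside -0.22 e on N4 at the transition state of the methyl member.

Now the end of the path. The reaction energy in electronic energy between the minima at the two ends of the path at ωB97M-V/def2-TZVP//B3LYP-D3(BJ)/def2-SVP in the gas phase for the amino member, -0.5 kcal/mol, is higher than that for the methyl member, -8.4 kcal/mol.

One more pair of barriers remains. The calculation also gives a barrier of 86.2 kcal/mol in electronic energy above the complex of the two partners at B3LYP-D3(BJ)/def2-SVP in the gas phase for the amino member. Beside it stands a barrier of 73.5 kcal/mol in electronic energy above the complex of the two partners at B3LYP-D3(BJ)/def2-SVP in the gas phase for the methyl member.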